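The problem: `C[N:6](C)[C:1]1(NN)[O:7][CH:3]1N>>C[N:6](C)[CH:3](N)[C:1](NN)=[O:7]`. An epoxide carrying three nitrogen groups rearranges in one step to an open-chain carbonyl compound. How high is the barrier, and where does the transition state stand between reactant and product? Barriers are counted from the reactant as the data set optimised it on its own; unless something else is named they are given in electronic energy, in the gas phase, at B3LYP-D3/TZVP. The RGD1 data set reports no path followed from this saddle point at a DFT level; it assigned the saddle point to this reaction with a trained classifier; the energies, at B3LYP-D3/TZVP, are the set's own, and the bond orders and charges are ours, at B3LYP-D3(BJ)/def2-SVP on the set's geometries.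

Which bonds change? In the reactant `C[N:6](C)[C:1]1(NN)[O:7][CH:3]1N` the three-membered ring is made of C1, O7 and C3. C1 carries the dimethylamino nitrogen N6 and a hydrazino group, and C3 carries a primary amino group and one hydrogen. In the product `C[N:6](C)[CH:3](N)[C:1](=[O:7])NN` N6 sits on C3. The bond C3-N6 forms, C3-O7 breaks and N6-C1 breaks. The bond C1-O7 rises to a double bond. The reacting atoms C1, N6, C3 and O7 form a ring of four atoms at the transition state.

What does the rearrangement give back in energy? The calculation gives a -37.6 kcal/mol reaction energy in electronic energy at B3LYP-D3/TZVP in the gas phase (between the molecules of the two sides, each as the data set optimised it on its own). For the back reaction it gives a 55.4 kcal/mol reverse barrier in electronic energy at B3LYP-D3/TZVP in the gas phase (above the product as the data set optimised it on its own).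

What would one expect for the barrier from the structures alone? The forecaster reasoned that the amino group on C3 would take up the positive charge that builds there as the ring oxygen departs. It reasoned that the migrating nitrogen could bridge both carbons with its lone pair. The forecaster argued that the hydrazino lone pair should push toward the new carbonyl group and help to expel N6. Even so, the forecaster thought that a neutral ring opening with no proton donor would have to break a carbon-oxygen bond and a carbon-nitrogen bond at once, and it expected the climb to be costly.

How high is it? The calculation gives a 17.8 kcal/mol barrier in electronic energy at B3LYP-D3/TZVP in the gas phase (above the reactant as the data set optimised it on its own). On the barrier: the blind forecast of 34.0 kcal/mol for the barrier in electronic energy at B3LYP-D3/TZVP in the gas phase (above the reactant as the data set optimised it on its own) was 16.2 kcal/mol too high.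

What should the geometry at the saddle point look like? The forecaster pictured a bridged arrangement with N6 between the two carbons. It expected the new bond to C3 to be long and the ring bond from C3 to oxygen to be stretched to about the same length.

The saddle point shows C3-N6 at 2.32 Å and C3-O7 at 2.29 Å and N6-C1 at 1.50 Å at the transition state. On the forming bond: the forecast of 2.05 Å for C3-N6 was 0.27 Å too short. On the breaking ring bond: the forecast of 2.00 Å for C3-O7 was 0.29 Å too short.

How far has each bond come? A word on the quantities: the bond orders are of Wiberg's kind, in the IAO basis and the charges are IAO charges, at B3LYP-D3(BJ)/def2-SVP on the data set's geometries. On the ring bond: C3-O7 stands at 85% of its change in bond order at the transition state. On the two bonds of the migrating nitrogen: C3-N6 stands at 17% of its change in bond order, and N6-C1 stands at 16% of its change in bond order. C3-O7 is further along than C3-N6 at the transition state, and C3-N6 and N6-C1 are about equally far along at the transition state. The bond order of N6-C1 at the transition state, 0.84, is larger than that of C3-O7, 0.18.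

Where does the charge sit? The calculation gives a charge of -0.69 e on O7 at the transition state and a charge of 0.08 e on C3. The bond to the oxygen shows a C1-O7 bond order of 1.26.

Where does the transition state stand as a whole? The three forming and breaking bonds have made 39% of their change in bond order on average, and the saddle point is early.

In short: a barrier of 17.8 kcal/mol in electronic energy at B3LYP-D3/TZVP in the gas phase (above the reactant as the data set optimised it on its own); an early transition state.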